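`C/[C:3]([CH3:1])=[C:8](\C)[N-:7][N+:9]#[C:2]c1ccc(Br)cc1`

What is the barrier of the step below, and how does its value depend on the kind of energy and on the level of theory?

Start with the drawing. C1 is a methyl carbon on C3 and carries H1. C3 also bears a second methyl group and is double-bonded to C8. C8 bears a third methyl group and N7, which has the negative formal charge. N7 is joined to N9, which has the positive formal charge, and N9 is triple-bonded to C2. C2 holds a benzene ring with a bromine para to it. The reaction as drawn is `C/[C:3]([CH3:1])=[C:8](\C)[N-:7][N+:9]#[C:2]c1ccc(Br)cc1>>C[C:3](=[CH2:1])/[C:8](C)=[N:7]\[N:9]=[CH:2]\c1ccc(Br)cc1`. The step drawn here, read from left to right, is a [1,6] shift of hydrogen from a methyl group, cis to the dipole on the far carbon of the vinyl group, to the nitrile carbon of an N-vinyl nitrile imine, giving an azine. This shift is one of two rival steps of this nitrile imine, and this calculation does not show it to beat the other, ring closure to a 4H-pyrazole.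

Reading the two sides against each other, H1-C2 forms and H1-C1 breaks. C1-C3 rises to a double bond, C8-N7 rises to a double bond, and C3-C8 drops to a single bond. N9-C2, drawn triple on the left, is drawn double on the right. How high is the saddle point between these two structures, and what happens to that height when the quantity quoted changes?

Here the level is ωB97M-V/def2-TZVP//B3LYP-D3(BJ)/def2-SVP in the gas phase, energies are told in electronic energy and a barrier is measured from the reactant at its lowest located minimum, save where something else is named. On that footing the step has a 22.8 kcal/mol barrier in electronic energy above the reactant at its lowest located minimum at ωB97M-V/def2-TZVP//B3LYP-D3(BJ)/def2-SVP in the gas phase.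

Now the kind of energy. Zero-point energy comes first, and the calculation has a 20.1 kcal/mol barrier in electronic energy with zero-point energy above the reactant at its lowest located minimum at ωB97M-V/def2-TZVP//B3LYP-D3(BJ)/def2-SVP in the gas phase.

The enthalpy of activation is the difference in enthalpy between the saddle point and the reactant, each with its zero-point and thermal energy counted in. For this step that quantity is a 19.2 kcal/mol barrier in enthalpy above the reactant at its lowest located minimum at ωB97M-V/def2-TZVP//B3LYP-D3(BJ)/def2-SVP in the gas phase.

Passing to free energy, the step shows a 22.5 kcal/mol barrier in free energy (harmonic, 1 atm) above the reactant at its lowest located minimum at ωB97M-V/def2-TZVP//B3LYP-D3(BJ)/def2-SVP in the gas phase. The treatment of the low modes gives a 21.6 kcal/mol barrier in free energy (low modes after Grimme, 1 atm) above the reactant at its lowest located minimum at ωB97M-V/def2-TZVP//B3LYP-D3(BJ)/def2-SVP in the gas phase. The standard state comes next, and the step has a 21.6 kcal/mol barrier in free energy (low modes after Grimme, 1 M) above the reactant at its lowest located minimum at ωB97M-V/def2-TZVP//B3LYP-D3(BJ)/def2-SVP in the gas phase.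

The kind of energy now stays electronic and the method changes. Level after level on the same structures (the saddle point and the minima on both sides, from B3LYP-D3(BJ)/def2-SVP), the barrier in electronic energy above the reactant at its lowest located minimum in the gas phase reads 22.7 kcal/mol at B3LYP-D3(BJ)/def2-SVP, 21.6 kcal/mol at B3LYP-D3(BJ)/6-31G(d), 23.0 kcal/mol at B3LYP-D3(BJ)/def2-TZVP, 26.5 kcal/mol at M06-2X/def2-TZVP and 22.8 kcal/mol at ωB97M-V/def2-TZVP. Changing the functional as well as the basis set, with B3LYP-D3(BJ)/def2-SVP as the reference, M06-2X/def2-TZVP//B3LYP-D3(BJ)/def2-SVP gives a barrier, counted from the reactant at its lowest located minimum, that is 3.8 kcal/mol higher, in electronic energy in the gas phase.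

Where does the step lead once the saddle point is passed? The step has a -25.5 kcal/mol reaction energy in electronic energy between the minima at the two ends of the path at B3LYP-D3(BJ)/def2-SVP in the gas phase. It also has a -31.6 kcal/mol reaction energy in electronic energy between the minima at the two ends of the path at ωB97M-V/def2-TZVP//B3LYP-D3(BJ)/def2-SVP in the gas phase.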